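`[CH:2]#[N+:4][NH-:3].COC(OC)[CH:1]=[C:8](C)C`

What happens to the barrier of this ring closure when the dimethoxymethyl group on C1 is swapped for a cyclobutyl group?

Let us begin with the drawing, `[CH:2]#[N+:4][NH-:3].COC(OC)[CH:1]=[C:8](C)C>>COC(OC)[C@H:1]1[CH:2]=[N:4][NH:3][C:8]1(C)C`. One partner is `[CH:2]#[N+:4][NH-:3]`, and its carbon C2 and its terminal nitrogen N3 are the two ends that take new bonds. The alkene of the dimethoxymethyl member is `COC([CH:1]=[C:8](C)C)OC`, and the alkene of the cyclobutyl member is `C[C:8](C)=[CH:1]C1CCC1`. In both alkenes C8 carries two methyl groups, while C1 carries one hydrogen and the group that varies. C2-C1 forms and N3-C8 forms, so a ring of five atoms closes, made up of C1, C2, N4, N3 and C8. The change therefore sits directly on an atom that takes a new bond. The dimethoxymethyl group joins C1 through a carbon bearing two methoxy oxygens, and the cyclobutyl group joins it through a carbon of a four-membered ring. The two reactions differ in that group and in nothing else.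

Before any numbers, the forecaster reasoned from the structures alone. The forecaster reasoned that the partner of the alkene would act as a nucleophilic dipole, and that it would go fastest with an alkene of lowered empty orbital. It expected the cyclobutyl group to donate weakly into the double bond and to work against such a dipole. It expected the dimethoxymethyl group to withdraw electron density from C1 through the sigma framework and to pull the empty orbital down. The forecaster pictured the hydrogen on N3 aligning toward an acetal oxygen during the approach, and it thought this polar contact would stabilize the transition state. The forecaster concluded that the dimethoxymethyl member would have the lower barrier, and it judged how wide the gap would be.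

The setting, unless another is named: electronic energy, ωB97M-V/def2-TZVP//B3LYP-D3(BJ)/def2-SVP, the gas phase, with a barrier measured from the separated molecules. The blind forecast that the dimethoxymethyl member would have the lower barrier holds: the barrier in electronic energy above the separated molecules at ωB97M-V/def2-TZVP//B3LYP-D3(BJ)/def2-SVP in the gas phase for the dimethoxymethyl member, 7.7 kcal/mol, is lower than that for the cyclobutyl member, 9.6 kcal/mol. On the width of the gap, the blind forecast of 2.0 kcal/mol for the gap by which the dimethoxymethyl member would lie below the other, both barriers taken in electronic energy above the separated molecules at ωB97M-V/def2-TZVP//B3LYP-D3(BJ)/def2-SVP in the gas phase, came out 0.1 kcal/mol too large, which counts as a hit. Stepping from the one group to the other on C1, the barrier in electronic energy above the separated molecules at ωB97M-V/def2-TZVP//B3LYP-D3(BJ)/def2-SVP in the gas phase of the cyclobutyl member lies 1.9 kcal/mol above that of the dimethoxymethyl member.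

Now to the transition states. The bond to ask about is C2-C1, which closes on the carbon that bears the varied group, and then comes N3-C8 at the other end. The bond orders are of Wiberg's kind, in the IAO basis, at B3LYP-D3(BJ)/def2-SVP. The two members are about the same in the C2-C1 distance, the N3-C8 distance, the mean share of their change in bond order that the two forming bonds have made and the synchronicity, all at the transition state. The transition state is early in both members.

Where does the step end? Both reactions arrive at a ring, `COC(OC)[C@H]1C=NNC1(C)C` for the dimethoxymethyl member and `CC1(C)NN=C[C@@H]1C1CCC1` for the cyclobutyl member. On the energy of the whole step, the reaction energy in electronic energy between the separate, relaxed molecules of the two sides at ωB97M-V/def2-TZVP//B3LYP-D3(BJ)/def2-SVP in the gas phase for the dimethoxymethyl member, -68.7 kcal/mol, and that for the cyclobutyl member, -68.8 kcal/mol, are about the same. Taking the energies from the geometry level itself, the barrier in electronic energy above the separated molecules at B3LYP-D3(BJ)/def2-SVP in the gas phase for the dimethoxymethyl member, 4.2 kcal/mol, is lower than that for the cyclobutyl member, 6.0 kcal/mol.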